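Before any number, what does the drawing itself commit us to? The step is `CC[C:1](/[CH:7]=[N:6]/c1ccc(Br)cc1)=[N+:5]=[N-:9]>>CC[c:1]1[cH:7][n:6](-c2ccc(Br)cc2)[n:9][n:5]1`. C1 carries the ethyl group and the diazo unit, with N5 bound to it and N9 at the end. C7, next to C1, bears one hydrogen and is double-bonded to N6. N6 in turn carries the para-bromophenyl ring. The new bond drawn is N6-N9. The product is a five-membered ring.

As drawn, from left to right, this step is a ring closure of an alpha-diazoimine to a 1,2,3-triazole.

What should such a closure cost, judged from the structures alone? The forecaster reasoned that the ethyl group would offer the open form no conjugative relief. It reasoned that the aryl group should make N6 a better acceptor for the terminal nitrogen N9, a premise that is probably mistaken, since in such a closure N6 is normally the lone-pair donor and N9 the acceptor. The forecaster expected a barrier high enough for a transient open form yet too low to trap it. It reasoned that forming the triazole ring and consuming the diazo group should release energy.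

Those are expectations, and a sceptic wants the figures next. Any figure needs its terms: unless something else is named, barriers are counted from the minimum at the reactant end of the path and given in electronic energy, in the gas phase, at ωB97M-V/def2-TZVP//B3LYP-D3(BJ)/def2-SVP. The closure has to pass a barrier of 9.2 kcal/mol in electronic energy above the minimum at the reactant end of the path at ωB97M-V/def2-TZVP//B3LYP-D3(BJ)/def2-SVP in the gas phase. On the height of the climb, the blind forecast of 12.0 kcal/mol for the barrier in electronic energy above the minimum at the reactant end of the path at ωB97M-V/def2-TZVP//B3LYP-D3(BJ)/def2-SVP in the gas phase came out 2.8 kcal/mol too high.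

Is that the barrier, though, or merely one way of quoting it? Zero-point energy is the vibrational energy a molecule keeps even in its lowest state, and a bare electronic energy leaves it out. Adding that term gives a barrier of 8.9 kcal/mol in electronic energy with zero-point energy above the minimum at the reactant end of the path at ωB97M-V/def2-TZVP//B3LYP-D3(BJ)/def2-SVP in the gas phase. Next comes a barrier of 8.3 kcal/mol in enthalpy above the minimum at the reactant end of the path at ωB97M-V/def2-TZVP//B3LYP-D3(BJ)/def2-SVP in the gas phase. The step to free energy brings a barrier of 10.1 kcal/mol in free energy (harmonic, 1 atm) above the minimum at the reactant end of the path at ωB97M-V/def2-TZVP//B3LYP-D3(BJ)/def2-SVP in the gas phase. What does the treatment of the low modes do? It gives a barrier of 9.7 kcal/mol in free energy (low modes after Grimme, 1 atm) above the minimum at the reactant end of the path at ωB97M-V/def2-TZVP//B3LYP-D3(BJ)/def2-SVP in the gas phase. And the standard state? Here the calculation has a barrier of 10.1 kcal/mol in free energy (harmonic, 1 M) above the minimum at the reactant end of the path at ωB97M-V/def2-TZVP//B3LYP-D3(BJ)/def2-SVP in the gas phase, and with the low modes treated, a barrier of 9.7 kcal/mol in free energy (low modes after Grimme, 1 M) above the minimum at the reactant end of the path at ωB97M-V/def2-TZVP//B3LYP-D3(BJ)/def2-SVP in the gas phase.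

What happens if the method itself is changed? Level after level on the same structures (the saddle point and the minima on both sides, from B3LYP-D3(BJ)/def2-SVP), the barrier in electronic energy above the minimum at the reactant end of the path in the gas phase reads 7.0 kcal/mol at B3LYP-D3(BJ)/def2-SVP, 8.3 kcal/mol at B3LYP-D3(BJ)/def2-TZVP, 8.3 kcal/mol at PBE0-D3(BJ)/def2-TZVP, 8.5 kcal/mol at ωB97X-D/def2-SVP and 9.2 kcal/mol at ωB97M-V/def2-TZVP. Three of these changes can also be stated as shifts from the starting level. In electronic energy in the gas phase, the change from B3LYP-D3(BJ)/def2-SVP to B3LYP-D3(BJ)/def2-TZVP//B3LYP-D3(BJ)/def2-SVP raises the barrier, counted from the minimum at the reactant end of the path, by 1.3 kcal/mol. In electronic energy in the gas phase, the change from B3LYP-D3(BJ)/def2-SVP to PBE0-D3(BJ)/def2-TZVP//B3LYP-D3(BJ)/def2-SVP raises the barrier, counted from the minimum at the reactant end of the path, by 1.3 kcal/mol. In electronic energy in the gas phase, the change from B3LYP-D3(BJ)/def2-SVP to ωB97X-D/def2-SVP//B3LYP-D3(BJ)/def2-SVP raises the barrier, counted from the minimum at the reactant end of the path, by 1.5 kcal/mol.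

One question remains: where does the step lead? The closure has a reaction energy that comes to -19.9 kcal/mol in electronic energy between the minima at the two ends of the path at B3LYP-D3(BJ)/def2-SVP in the gas phase. It also has a reaction energy that comes to -25.0 kcal/mol in electronic energy between the minima at the two ends of the path at ωB97M-V/def2-TZVP//B3LYP-D3(BJ)/def2-SVP in the gas phase. The blind forecast of -30.0 kcal/mol for the reaction energy in electronic energy between the minima at the two ends of the path at ωB97M-V/def2-TZVP//B3LYP-D3(BJ)/def2-SVP in the gas phase came out 5.0 kcal/mol too low.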